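The question is how high the barrier of this step stands, and what that number means when one saddle point can be quoted in several ways.

In `CO[C:7]([CH:3]=[CH2:9])=[CH2:1]` a methoxy group sits on C7, which is bonded to the methylene end C1 and to C3, and C3 carries the methylene end C9. In `CC(=O)[C:6]#[C:4]C(F)(F)F` the triple bond C6-C4 has an acetyl group on C6 and a trifluoromethyl group on C4. The step as drawn is `CO[C:7]([CH:3]=[CH2:9])=[CH2:1].CC(=O)[C:6]#[C:4]C(F)(F)F>>CO[C:7]1=[CH:3][CH2:9][C:6](C(C)=O)=[C:4](C(F)(F)F)[CH2:1]1`. Two bonds form, C9-C6 and C1-C4. C3-C7 rises to a double bond, C9-C3 and C7-C1 drop to single bonds, and C6-C4 is drawn as a double bond on the right. The drawn product carries a six-membered ring.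

The step drawn here, read from left to right, is a Diels-Alder reaction with an alkyne as the dienophile.

Turning an acyl group about its bond to the alkyne carbon can give more than one saddle point, and only one of them is given here, so its barrier is not shown to be the lowest; in a check of twelve reactions of ester and ketone alkynes (b3lyp-d3bj with def2-svp, three starts each, one group turned) two or three were found, the next about as high as the lowest on ten.

From the structures alone one would expect a donor and an acceptor to meet here. The forecaster reasoned that the methoxy group on C7 would raise the highest occupied orbital of the diene. It reasoned that the acetyl and trifluoromethyl groups would give the alkyne a low-lying empty orbital. The forecaster judged that this pairing would lower the barrier considerably from that of an unactivated diene and alkyne. Twisting the diene into its reactive form should cost something. The trifluoromethyl group should also cost something at the diene terminus. For the reaction energy the forecaster reasoned that two pi bonds would be traded for two new single bonds. It thought that the enol ether and the conjugated enone of the product would both add stabilisation. It expected an alkyne to give a stronger release than an alkene. It expected a downhill step.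

To fix the terms, unless something else is named, an energy here is an electronic energy at ωB97M-V/def2-TZVP on geometries from B3LYP-D3(BJ)/def2-SVP in the gas phase and a barrier is counted from the separated molecules. The saddle point stands at a barrier of 12.3 kcal/mol in electronic energy above the separated molecules at ωB97M-V/def2-TZVP//B3LYP-D3(BJ)/def2-SVP in the gas phase. The blind forecast of 16.0 kcal/mol for the barrier in electronic energy above the separated molecules at ωB97M-V/def2-TZVP//B3LYP-D3(BJ)/def2-SVP in the gas phase proved 3.7 kcal/mol too high.

The other kinds of energy come in turn. Next in line stands a barrier of 13.5 kcal/mol in electronic energy with zero-point energy above the separated molecules at ωB97M-V/def2-TZVP//B3LYP-D3(BJ)/def2-SVP in the gas phase. The barrier, counted from the separated molecules, rises by 1.2 kcal/mol when electronic energy with zero-point energy takes the place of electronic energy at B3LYP-D3(BJ)/def2-SVP in the gas phase. Enthalpy is the next kind, with a barrier of 13.0 kcal/mol in enthalpy above the separated molecules at ωB97M-V/def2-TZVP//B3LYP-D3(BJ)/def2-SVP in the gas phase. The barrier, counted from the separated molecules, moves by 0.7 kcal/mol when enthalpy takes the place of electronic energy at B3LYP-D3(BJ)/def2-SVP in the gas phase: the two values count as about the same. Free energy comes next, with a barrier of 27.7 kcal/mol in free energy (harmonic, 1 atm) above the separated molecules at ωB97M-V/def2-TZVP//B3LYP-D3(BJ)/def2-SVP in the gas phase. The barrier, counted from the separated molecules, rises by 15.4 kcal/mol when free energy (harmonic, 1 atm) takes the place of electronic energy at B3LYP-D3(BJ)/def2-SVP in the gas phase. Treating the low modes after Grimme yields a barrier of 28.1 kcal/mol in free energy (low modes after Grimme, 1 atm) above the separated molecules at ωB97M-V/def2-TZVP//B3LYP-D3(BJ)/def2-SVP in the gas phase.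

The standard state remains. The standard state of a free energy for dissolved molecules is the concentration, fixed by convention, at which each species is taken to be present. The harmonic treatment then gives a barrier of 25.8 kcal/mol in free energy (harmonic, 1 M) above the separated molecules at ωB97M-V/def2-TZVP//B3LYP-D3(BJ)/def2-SVP in the gas phase. The low modes after Grimme give a barrier of 26.2 kcal/mol in free energy (low modes after Grimme, 1 M) above the separated molecules at ωB97M-V/def2-TZVP//B3LYP-D3(BJ)/def2-SVP in the gas phase.

The step leads to the product. The path closes with a reaction energy of -61.5 kcal/mol in electronic energy between the minima at the two ends of the path at ωB97M-V/def2-TZVP//B3LYP-D3(BJ)/def2-SVP in the gas phase. The same two minima have a reaction energy of -60.7 kcal/mol in electronic energy between the minima at the two ends of the path at B3LYP-D3(BJ)/def2-SVP in the gas phase. The two sides show a reaction energy of -70.8 kcal/mol in electronic energy between the separate, relaxed molecules of the two sides at ωB97M-V/def2-TZVP//B3LYP-D3(BJ)/def2-SVP in the gas phase. The blind forecast of -46.0 kcal/mol for the reaction energy in electronic energy between the separate, relaxed molecules of the two sides at ωB97M-V/def2-TZVP//B3LYP-D3(BJ)/def2-SVP in the gas phase proved 24.8 kcal/mol too high.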